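Question: for the cycloaddition `F[C:3]([CH:4]=[CH2:5])=[CH2:1].CN(C)C(=O)[CH:7]=[CH2:2]>>CN(C)C(=O)[C@H:7]1[CH2:5][CH:4]=[C:3](F)[CH2:1][CH2:2]1`, what would one forecast from the structures alone for the barrier, the two forming bond lengths and the position of the transition state, and what does the calculation give?

The forecaster could see the two drawn molecules, the product, the list of bonds that change, and the shape asked for: a ring of six reacting atoms, exo, with the amide carbonyl group s-cis to the reacting double bond beside it. It could see no energy, no distance and no bond order. To name the molecules: partner A is `[CH2:5]=[CH:4][C:3](=[CH2:1])F`, which bears C1, C3, C4 and C5, and partner B is `[CH2:2]=[CH:7]C(=O)N(C)C`, which bears C2 and C7. In partner A the fluorine stands on C3, next to the methylene end C1, and the other methylene end is C5. In partner B the dimethylamide group stands on C7, and C2 is the free methylene end. Two bonds are new in the product, namely C1-C2 forms and C5-C7 forms. The ring that results holds six carbon atoms, and the fluorine and the amide group stand across it from each other.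

The forecaster reasoned that the amide group would pull electron density out of the double bond of partner B, so that C2 should be its electrophilic end. It thought that the lone pairs of fluorine would make C1 the nucleophilic terminus of partner A. The forecaster concluded that C1-C2 should be the shorter of the two forming bonds, and that C5-C7 should be the long one. On the barrier, the forecaster judged that the amide would be a milder activator than an ester or an aldehyde, so it expected a value in the normal range for such a cycloaddition. The forecaster held that both forming bonds would still be much longer than a finished single bond and that partner A would be little distorted, so the transition state should lie early on the path.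

Now the calculation, geometry before energy. The saddle point located for this exo approach, with the amide carbonyl group s-cis to the reacting double bond beside it, has a single imaginary frequency of 465i cm-1, and the path has a single stage. The calculation gives lengths of 2.47 Å for C5-C7 and 2.07 Å for C1-C2 at the transition state. For scale, the finished ring has a C5-C7 distance of 1.55 Å at the product end of the path and a C1-C2 distance of 1.53 Å. How far the bonds have changed needs a definition: by bond order is meant the Wiberg bond order in the IAO basis, by charge the IAO charge, at B3LYP-D3(BJ)/def2-SVP. With that measure, the bond order of C1-C2 at the transition state, 0.45, is larger than that of C5-C7, 0.27. Averaged over the pair, the two forming bonds have made 36% of their change in bond order on average at the transition state. The motion along the imaginary mode can be divided between the two bonds as well: of the stretching of the two forming bonds in the imaginary mode, C1-C2 makes up 67%.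

The energies need a convention too: unless something else is named, an energy here is an electronic energy at ωB97M-V/def2-TZVP on geometries from B3LYP-D3(BJ)/def2-SVP in the gas phase, and a barrier is counted from the separated molecules. The calculation gives a barrier of 16.7 kcal/mol in electronic energy above the separated molecules at ωB97M-V/def2-TZVP//B3LYP-D3(BJ)/def2-SVP in the gas phase. For the whole reaction it gives a reaction energy of -47.9 kcal/mol in electronic energy between the separate, relaxed molecules of the two sides at ωB97M-V/def2-TZVP//B3LYP-D3(BJ)/def2-SVP in the gas phase. The choice of functional and basis set matters for the height: on this one geometry the barrier in electronic energy above the separated molecules in the gas phase comes to 10.1 kcal/mol at B3LYP-D3(BJ)/def2-SVP, 13.6 kcal/mol at B3LYP-D3(BJ)/def2-TZVP, 13.3 kcal/mol at M06-2X/def2-SVP, 8.0 kcal/mol at PBE0-D3(BJ)/def2-SVP and 16.7 kcal/mol at ωB97M-V/def2-TZVP.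

The verdicts follow, guess by guess. On the height of the climb, the blind forecast of 20.5 kcal/mol for the barrier in electronic energy above the separated molecules at ωB97M-V/def2-TZVP//B3LYP-D3(BJ)/def2-SVP in the gas phase came out 3.8 kcal/mol too high. On the bond at the carbon that bears the amide group, the blind forecast of 2.44 Å for C5-C7 at the transition state came out 0.03 Å too short, which counts as a hit. On the bond between the two methylene ends, the forecast of 2.17 Å for C1-C2 came out 0.10 Å too long, which counts as a hit. On the place of the saddle point along the path, the blind forecast that the transition state would be early holds: this is an early transition state.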